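Student: Which bonds change in `[F:3][C:8][Cl:1].CC(C)(C)[SiH:5](C)C>>CC(C)(C)[Si:5](C)(C)[C@@H:8]([F:3])[Cl:1]`, and what do its two sides look like?

Tutor: Three bonds have to change: C8-Si5 forms, C8-H5 forms, and Si5-H5 breaks. As drawn, from left to right, this step is an insertion of a singlet carbene into the Si-H bond of a hydrosilane. On the left stand two separate molecules, each with no formal charge. One of them, `[F:3][C:8][Cl:1]`, centres on a carbon atom, C8, drawn with two neighbours, F3 and Cl1, and with no hydrogen of its own. The other, `C[SiH:5](C)C(C)(C)C`, is tert-butyldimethylsilane: its silicon, Si5, bears a tert-butyl group, two methyl groups and H5, the one hydrogen on silicon. On the right stands a single molecule, `CC(C)(C)[Si:5](C)(C)[C@@H:8]([F:3])[Cl:1]`, and the drawing shows no by-product beside it. C8 takes up both atoms of the broken bond: Si5 and H5 each end on it, and no bond between those two remains. At Si5, C8 stands where H5 stood, so the silicon of the product carries a chlorofluoromethyl group. C8 has four different neighbours on this side, Si5, the former H5, F3 and Cl1, and it is drawn as a stereocentre with one definite configuration. H5 is the one atom that passes from one partner to another.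

In this class two molecules become one; energies, geometries and harmonic frequencies alike come from B3LYP-D3(BJ)/def2-SVP, gas phase; each reaction energy is the difference between the separate, relaxed molecules of the two sides: what the product side has, less what the reactant side has; the free energies refer to 298.15 K and to ideal gases at 1 atm each; by the entropy term is meant minus the temperature times the step's change of entropy: plus where entropy falls, minus where it rises. In electronic energy the reaction energy is -75.5 kcal/mol, in free energy -58.2 kcal/mol: this step's correction comes to +17.3 kcal/mol. The entropy term, taken alone, is +12.9 kcal/mol: joining two molecules into one turns translation and rotation into vibration; zero-point energy and thermal enthalpy make up the other +4.4 kcal/mol of the correction. Over all 30,148 computed steps in which two molecules become one, whatever their class, none larger than 28 non-hydrogen atoms, the correction has a median of +18.1 kcal/mol, and four in five lie between +16.0 kcal/mol and +19.8 kcal/mol; so the rule by the count of molecules reads, for a step of no known class: its electronic reaction energy plus 18.1 kcal/mol, with 2.1 kcal/mol as the margin. The margin is too narrow for some kinds of joining, though, whose correction is only about 15 kcal/mol. Among 41 counted steps of this class the median correction is +16.6 kcal/mol; +15.4 kcal/mol to +18.3 kcal/mol holds four in five; this step lies inside that range. Knowing the class sharpens the estimate: add 16.6 kcal/mol to the electronic reaction energy of a further step to reach the one in free energy, margin 1.7 kcal/mol, and at least four in five of the counted corrections lie that near the median; both margins are on the correction between the two kinds of energy, neither on the level's own error. Here the rule by the count of molecules yields -57.4 kcal/mol and the calculation -58.2 kcal/mol: a gap of 0.8 kcal/mol, inside that rule's margin of 2.1 kcal/mol. The class's rule yields -75.5 kcal/mol plus 16.6 kcal/mol, that is -58.9 kcal/mol, and leaves 0.7 kcal/mol to the computed -58.2 kcal/mol: inside the class's margin of 1.7 kcal/mol; here the class's rule comes nearer.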